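Which end of the alkene in `CC(=O)OC=C(C)C` bonds to which end of `[O-][N+]#CBr`, and can the structures tell me in advance?

Let us begin with what the drawing shows. In `Br[C:2]#[N+:3][O-:1]` the carbon C2 carries a bromine and is joined by a triple bond to N3. N3 carries a positive formal charge and is bonded to O1, which carries the negative one. That gives the molecule two reacting ends, C2 and O1, with N3 between them. In `CC(=O)O[CH:9]=[C:4](C)C` the double bond runs between C9 and C4. C9 carries one hydrogen and the oxygen of the acetoxy group, and C4 carries two methyl groups.

The two ends of the alkene differ, and that makes a fork. On one path C2-C9 forms and O1-C4 forms, giving `CC(=O)O[C@H:9]1[C:2](Br)=[N:3][O:1][C:4]1(C)C`, with the methyl-bearing carbon bonded to oxygen. On the other path C2-C4 forms and O1-C9 forms, giving `CC(=O)O[C@@H:9]1[O:1][N:3]=[C:2](Br)[C:4]1(C)C`, with the methyl-bearing carbon bonded to carbon. In each case C9-C4 drops to a single bond, C2-N3 drops from a triple to a double bond, and a five-membered ring appears, made up of O1, N3, C2, C9 and C4.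

What would one expect from these structures alone? The forecaster reasoned that the oxygen of the acetoxy group would push electron density onto C4 and, mistakenly, that the two methyl groups would reinforce this, when methyl groups on C4 in fact push the π electrons the other way, toward C9. It reasoned that C2 would be the electrophilic end of the partner under the pull of the bromine. One would then expect C2 to bond to C4 and O1 to close onto C9. The forecaster argued that the two methyl groups on C4 would make a new carbon-carbon bond there costly. It judged that the electronic match would outweigh this cost. The forecaster expected that the methyl-bearing carbon at carbon path would have the lower barrier.

Barriers are counted from the separated molecules; unless something else is named they are given in electronic energy, in the gas phase, at ωB97M-V/def2-TZVP//B3LYP-D3(BJ)/def2-SVP. The blind forecast that the methyl-bearing carbon at carbon path would have the lower barrier does not hold: the barrier in electronic energy above the separated molecules at ωB97M-V/def2-TZVP//B3LYP-D3(BJ)/def2-SVP in the gas phase on the methyl-bearing carbon at oxygen path, 11.9 kcal/mol, and that on the methyl-bearing carbon at carbon path, 12.1 kcal/mol, are about the same.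

Let us now look at the geometry at each saddle point. On both paths the reacting atoms form a ring of five atoms there. One saddle point shows C2-C9 at 2.26 Å and O1-C4 at 2.41 Å at the transition state of the methyl-bearing carbon at oxygen path. The other shows C2-C4 at 2.29 Å and O1-C9 at 2.42 Å at the transition state of the methyl-bearing carbon at carbon path.

Distances leave open how far each new bond has come, and bond orders answer that. By bond order is meant the Wiberg bond order in the IAO basis, at B3LYP-D3(BJ)/def2-SVP. Take the first path. C2-C9 stands at 26% of its change in bond order at the transition state of the methyl-bearing carbon at oxygen path, and O1-C4 stands at 20% of its change in bond order. Now the second path. C2-C4 stands at 26% of its change in bond order at the transition state of the methyl-bearing carbon at carbon path, and O1-C9 stands at 18% of its change in bond order. Both saddle points can now be placed on the way from reactants to product. The transition state is early in both paths.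

That brings us back to the question you asked, which end goes where. Set the two barriers side by side, and the barrier in electronic energy above the separated molecules at ωB97M-V/def2-TZVP//B3LYP-D3(BJ)/def2-SVP in the gas phase of the methyl-bearing carbon at carbon path and that of the methyl-bearing carbon at oxygen path lie 0.2 kcal/mol apart, which counts as about the same. For your question, the answer runs like this: the methyl-bearing carbon at oxygen path and the methyl-bearing carbon at carbon path lie too close to name a winner.

The two products can be compared too. The reaction energy in electronic energy between the separate, relaxed molecules of the two sides at ωB97M-V/def2-TZVP//B3LYP-D3(BJ)/def2-SVP in the gas phase on the methyl-bearing carbon at carbon path, -61.9 kcal/mol, is lower than that on the methyl-bearing carbon at oxygen path, -59.7 kcal/mol. One last comparison remains. The barrier in electronic energy above the separated molecules at B3LYP-D3(BJ)/def2-SVP in the gas phase on the methyl-bearing carbon at oxygen path, 6.6 kcal/mol, and that on the methyl-bearing carbon at carbon path, 6.7 kcal/mol, are about the same.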